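`CC(=O)[C:5]([CH-:6][N+:7]#[C:8]C)=[C:10](C)[CH3:2]`

Take H2-C8, the bond to be made, and H2-C2, the bond to be broken, and read them off the reaction as drawn: `CC(=O)[C:5]([CH-:6][N+:7]#[C:8]C)=[C:10](C)[CH3:2]>>CC(=O)/[C:5](=[CH:6]/[N:7]=[CH:8]/C)[C:10](C)=[CH2:2]`. As drawn, from left to right, this step is a [1,6] shift of hydrogen from a methyl group, cis to the dipole on the far carbon of the vinyl group, to the nitrile carbon of a C-vinyl nitrile ylide, giving a 2-azatriene. What is the reactant, then? You are looking at an open chain with formal charges on two neighbouring atoms: C6 bears the negative charge and one hydrogen, and N7 bears the positive charge. N7 is tied to C8 by a triple bond, and C8 carries a methyl group. Where does C6 lead? To C5, which carries an acetyl group and stands double-bonded to C10. C10 holds two methyl groups, and one of them, C2, gives up H2. What is new in the product? C8 now bears the former H2 beside its methyl group and stands double-bonded to N7, C2 is a methylene end, and the formal charges are gone. C2-C10 rises to a double bond, C5-C6 rises to a double bond, and C10-C5 drops to a single bond. Barriers from the reactant at its lowest located minimum, in electronic energy, in the gas phase, on geometries optimised at B3LYP-D3(BJ)/def2-SVP. The barrier of this step: 8.6 kcal/mol at B3LYP-D3(BJ)/def2-SVP; 12.3 kcal/mol at ωB97M-V/def2-TZVP; the move, +3.7 kcal/mol. In its class 166 steps are computed alike, median move +2.8 kcal/mol; between +2.0 kcal/mol and +3.6 kcal/mol fall eight of ten moves: this step lies over the upper end of that span. What carries over to a next step computed alike is the barrier at B3LYP-D3(BJ)/def2-SVP plus the class's median, with an allowance of 0.8 kcal/mol, as an estimate of the barrier at ωB97M-V/def2-TZVP: eight of ten or more of the counted steps lay inside. Before anything is added, this step's two barriers stand 3.7 kcal/mol apart; the sum comes to 11.4 kcal/mol with the median, 0.9 kcal/mol away: outside the allowance. This step does not belong to the 166 steps counted.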